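The bonds come first, by their labels, in `O=[c:3]1[o:6][n:1][c:7]([CH3:5])[o:4]1>>[CH3:5][N:1]=[C:7]=[O:4].O=[C:3]=[O:6]`: C5-N1 forms, C5-C7 breaks, and N1-O6 and C3-O4 break as well, which opens the ring and divides it between two new molecules. The starting molecule is a five-membered ring of two carbons, two oxygens and one nitrogen, with a methyl group on one carbon and a carbonyl oxygen on the other. As drawn, C7 carries the methyl carbon C5 and stands between N1 and O4, while C3 carries the carbonyl oxygen and stands between O4 and O6, and O6 is bonded to N1. N1 and the two ring oxygens bear no group. The new molecules are methyl isocyanate, in which N1 now bears the methyl group and C7-O4 rises to a double bond, and carbon dioxide, in which O6-C3 rises to a double bond.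

The numbers of 49 reactions of our own computing, each, as drawn, a loss of carbon dioxide from a dioxazolone to an isocyanate (the Lossen type), stand together on a card (a summary in numbers, counted over reactions of one class) of this reaction's class; these reactions all start from 3-methyl-1,4,2-dioxazol-5-one, or a 1,4,2-dioxazol-5-one whose position 3 is bound to a saturated CH group or a saturated carbon without hydrogen. Energies are electronic energies at ωB97M-V/def2-TZVP//B3LYP-D3(BJ)/def2-SVP in the gas phase; a barrier counts from the minimum at the reactant end of the path. With 41.8 kcal/mol as their median, eight of ten of the card's barriers fall between 40.3 kcal/mol and 44.0 kcal/mol. On its own members, one left out at a time, the card's estimate errs by 1.5 kcal/mol on the mean and stays within two kcal/mol for 80% of them. The other members' median gives this reaction 41.6 kcal/mol. The barrier that the calculation finds for this reaction is 43.2 kcal/mol. Against the card's middle eight tenths this barrier lies inside the span. Estimate and calculation lie 1.6 kcal/mol apart, the estimate too low; on the mean the card errs by 1.5 kcal/mol, so this miss is about as large. At the saddle point, in eight of ten of the card's reactions C5-N1 measures between 2.22 Å and 2.30 Å; the card's estimate is 2.25 Å, the calculated length 2.19 Å; in eight of ten of the card's reactions C5-C7 measures between 1.57 Å and 1.63 Å; the card's estimate is 1.59 Å, the calculated length 1.56 Å; in eight of ten of the card's reactions N1-O6 measures between 1.91 Å and 1.96 Å; the card's estimate is 1.94 Å, the calculated length 1.94 Å; in eight of ten of the card's reactions C3-O4 measures between 2.13 Å and 2.20 Å; the card's estimate is 2.17 Å, the calculated length 2.26 Å.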